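One bond has to be made and one has to be broken in `F[C@@H:2]([CH2:3][CH:4]=[CH2:1])[C:5](c1ccccc1)=[CH2:8]>>F/[CH:2]=[C:5](\c1ccccc1)[CH2:8][CH2:1][CH:4]=[CH2:3]`: C1-C8 forms and C3-C2 breaks. C1 is the methylene end of the double bond to C4, and C8 is the methylene end of the double bond to C5. C2 carries the fluorine, and C5 carries the phenyl ring. The drawn product shows what else has to change: C1-C4 drops to a single bond, C5-C8 drops to a single bond, C4-C3 rises to a double bond and C2-C5 rises to a double bond.

The step drawn here, read from left to right, is a Cope rearrangement.

What structure does the calculation use for this step? The saddle point and the minima on both sides were optimised at B3LYP-D3(BJ)/def2-SVP in gas phase, and at the saddle point the reacting atoms form a ring of six atoms, a chair. Two questions are now open. How high is the barrier at the level of these structures, and how far does the number differ at other levels?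

The first question comes first. Unless something else is named, an energy here is an electronic energy at B3LYP-D3(BJ)/def2-SVP in the gas phase and a barrier is counted from the reactant at its lowest located minimum. For this step the calculation gives a barrier of 32.4 kcal/mol in electronic energy above the reactant at its lowest located minimum at B3LYP-D3(BJ)/def2-SVP in the gas phase. Between the two ends of the step stands a reaction energy of 1.0 kcal/mol in electronic energy between the reactant and the product, each at its lowest located minimum at B3LYP-D3(BJ)/def2-SVP in the gas phase.

Now keep the structures and change the basis set. What does B3LYP-D3(BJ)/def2-TZVP give for the same saddle point and the same minima? A single point on each yields a barrier of 34.4 kcal/mol in electronic energy above the reactant at its lowest located minimum at B3LYP-D3(BJ)/def2-TZVP//B3LYP-D3(BJ)/def2-SVP in the gas phase. The two ends of the step are then separated by a reaction energy of 1.5 kcal/mol in electronic energy between the reactant and the product, each at its lowest located minimum at B3LYP-D3(BJ)/def2-TZVP//B3LYP-D3(BJ)/def2-SVP in the gas phase. In electronic energy in the gas phase, the change from B3LYP-D3(BJ)/def2-SVP to B3LYP-D3(BJ)/def2-TZVP//B3LYP-D3(BJ)/def2-SVP raises the barrier, counted from the reactant at its lowest located minimum, by 2.0 kcal/mol.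

One level remains, and it differs from the first in both functional and basis set. What does M06-2X/6-31G(d) give on those structures? Its single points yield a barrier of 34.1 kcal/mol in electronic energy above the reactant at its lowest located minimum at M06-2X/6-31G(d)//B3LYP-D3(BJ)/def2-SVP in the gas phase. For the two ends of the step they yield a reaction energy of 1.5 kcal/mol in electronic energy between the reactant and the product, each at its lowest located minimum at M06-2X/6-31G(d)//B3LYP-D3(BJ)/def2-SVP in the gas phase. In electronic energy in the gas phase, the change from B3LYP-D3(BJ)/def2-SVP to M06-2X/6-31G(d)//B3LYP-D3(BJ)/def2-SVP raises the barrier, counted from the reactant at its lowest located minimum, by 1.7 kcal/mol.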